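`COC[C:3](=[O:2])[CH2:9][Si:1](C)(C)C`

The bond to be made is Si1-O2 and the bond to be broken is Si1-C9, as the labels of the reaction show: `COC[C:3](=[O:2])[CH2:9][Si:1](C)(C)C>>COC[C:3]([O:2][Si:1](C)(C)C)=[CH2:9]`. As drawn, from left to right, this step is a 1,3-shift of a silyl group from carbon to oxygen. The reactant, `COC[C:3](=[O:2])[CH2:9][Si:1](C)(C)C`, is an open-chain ketone that carries two different groups on its carbonyl carbon. C3 is that carbonyl carbon: it holds O2 by a double bond, and its two further substituents are a methoxymethyl group and the methylene carbon C9. C9 stands between C3 and Si1 and bears two hydrogens. Si1 is a silicon atom with four substituents, namely three methyl groups and C9. O2 is terminal in the reactant, bonded to C3 alone. The labelled atoms therefore form an unbranched chain in the order Si1, C9, C3, O2, so the new bond joins the two ends of that chain. Neither the reactant nor the product as drawn contains a ring. The ether oxygen of the methoxymethyl group is a separate atom from O2 and carries no label. That group and the three methyl groups on Si1 take no part in the bond changes: each of their bonds stands unchanged on both sides of the arrow. Four bonds change in the same step. Si1-O2 is the new bond, and Si1-C9 breaks. C9-C3 rises to a double bond, and C3-O2 drops to a single bond. The product, `[CH2:9]=[C:3](COC)[O:2][Si:1](C)(C)C`, is a silyl enol ether: O2 now bears Si1 and C3, and C9 is now a terminal methylene end, double-bonded to C3.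

In this class one molecule passes through the saddle point; level, geometries and harmonic frequencies: B3LYP-D3(BJ)/def2-SVP, gas phase; both barriers count from the reactant at its lowest located minimum. Vibrations keep half a quantum each even at absolute zero: the zero-point energy; its change on the way to the saddle point goes into the barrier. The barrier goes from 35.8 kcal/mol in electronic energy to 34.8 kcal/mol with zero-point energy: by -1.0 kcal/mol. Four in five of 135 counted reactions of the class show a correction from -1.2 kcal/mol to -0.8 kcal/mol, median -1.0 kcal/mol. Taking 1.0 kcal/mol off the electronic barrier of each of these reactions gave the one with zero-point energy to within 0.2 kcal/mol in at least four cases in five: the margin to keep. Here: 35.8 kcal/mol less 1.0 kcal/mol leaves 34.8 kcal/mol, against 34.8 kcal/mol computed: 0.0 kcal/mol apart, inside the margin.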